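`C[C:3]1=[CH:7][S:8][C:5](C)(C)[CH:2]=[CH:6]1`

Of S8-C5, S8-C7, C3-C7, C6-C3, C2-C6 and C5-C2, which have to be made or broken in `C[C:3]1=[CH:7][S:8][C:5](C)(C)[CH:2]=[CH:6]1>>C/[C:3]([CH:7]=[S:8])=[CH:6]/[CH:2]=[C:5](C)C`? The step drawn here, read from left to right, is a six-electron ring opening of a 2H-thiopyran, in which the bond from sulfur to the saturated ring carbon breaks, to an open-chain thiocarbonyl compound with a cis middle double bond. You start from a six-membered ring of S8 and five carbons, with double bonds at C3-C7 and C2-C6. What do the reacting atoms carry? C3 carries a methyl group, C5 carries two methyl groups, and C7, C2 and C6 carry one hydrogen each. Which bond is lost? S8-C5 breaks, and that opens the ring. What about the others? S8-C7 rises to a double bond, which leaves S8 at one end of the open chain. C5-C2 rises to a double bond, which leaves C5 at the other end. C6-C3 rises to a double bond. C3-C7 drops to a single bond, and C2-C6 drops to a single bond. Geometries from B3LYP-D3(BJ)/def2-SVP; on them electronic energies in the gas phase, barriers from the reactant at its lowest located minimum. The barrier of this step: 24.2 kcal/mol at B3LYP-D3(BJ)/def2-SVP; 32.4 kcal/mol at ωB97M-V/def2-TZVP; the move, +8.2 kcal/mol. In its class, 290 steps computed alike, the same change comes to +8.0 kcal/mol in the median and to between +7.2 kcal/mol and +8.5 kcal/mol in eight of ten: this step lies inside that span. The barrier at ωB97M-V/def2-TZVP of a next step computed alike is estimated by its barrier at B3LYP-D3(BJ)/def2-SVP with the class's median added, give or take 0.8 kcal/mol: in eight of ten cases or more a counted step stayed within the allowance. Taken as it is, this step's barrier at B3LYP-D3(BJ)/def2-SVP misses the one at ωB97M-V/def2-TZVP by 8.2 kcal/mol; after the median is added the sum, 32.2 kcal/mol, stands 0.2 kcal/mol away, within the allowance. The 290 steps counted include this step.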